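`C[c:5]1[c:6](O)[n:9]o[c:2]1N`

Which bonds have to be made and broken here, C2-N9 among them, and how far does the barrier of this step depend on the kind of calculation?

Let us start from the drawing of the step: `C[c:5]1[c:6](O)[n:9]o[c:2]1N>>C[C:5]1=[C:6](O)[N:9]2O[C:2]21N`.

What changes in this step is this: a carbon-nitrogen bond forms, an aromatic carbon-carbon bond becomes a double bond, an aromatic carbon-carbon bond becomes a single bond, an aromatic carbon-nitrogen bond becomes a single bond, an aromatic carbon-oxygen bond becomes a single bond and an aromatic nitrogen-oxygen bond becomes a single bond; the class of this step holds steps that start from one molecule, taken from two public data sets and computed anew, that share one pattern of such changes with it.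

Of a structure only the changing bonds, and which of them have an atom in common, decide on membership; 10 non-hydrogen atoms is the largest member's size.

The reactant is an isoxazole, a five-membered aromatic ring of C2, C5, C6, N9 and one oxygen, and that oxygen stands between C2 and N9. C2 carries an amino group, C5 a methyl group and C6 a hydroxy group, while N9 carries no substituent. The one bond that forms is C2-N9, which joins the two neighbours of the ring oxygen. No bond breaks. C2-C5 drops to a single bond, C6-N9 drops to a single bond, and C6-C5 rises to a double bond. The product is an isomer of the reactant with two new rings that share C2-N9: a three-membered ring of C2, N9 and the oxygen, and a four-membered ring of C2, C5, C6 and N9. C2 now bears four single bonds, to C5, N9, the oxygen and the amino nitrogen, and N9 bears three, to C2, C6 and the oxygen.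

Gas phase, electronic energies, barriers from the minimum at the reactant end of the path; the geometries come from B3LYP-D3(BJ)/def2-SVP.

Between M06-2X/def2-TZVP and ωB97M-V/def2-TZVP this step's barrier moves by -1.3 kcal/mol: from 74.1 kcal/mol to 72.8 kcal/mol.

In its class, 33 steps computed alike, the same change comes to -1.3 kcal/mol in the median and to between -1.9 kcal/mol and -1.1 kcal/mol in eight of ten: this step lies inside that span.

To estimate the barrier at ωB97M-V/def2-TZVP of a next step computed alike, take its barrier at M06-2X/def2-TZVP, add the median of the class and keep 0.6 kcal/mol as allowance; eight of ten or more of the counted steps lay inside.

This step's own barriers, 74.1 kcal/mol at M06-2X/def2-TZVP and 72.8 kcal/mol at ωB97M-V/def2-TZVP, differ by 1.3 kcal/mol; the class's median added gives a sum of 72.8 kcal/mol, 0.0 kcal/mol away: within the allowance.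

This step is itself among the 33 steps counted.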